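In `C[C:6](=O)[CH2:4][NH:7][NH:8]C(N)=O>>[NH:7]=[CH2:4].C[C:6](=O)[NH:8]C(N)=O`, the methylene carbon C4 stands between the ketone carbon C6 and the nitrogen N7, and the neighbouring nitrogen N8 carries a carbamoyl group. This step is classed by the bonds that change in it: a carbon-nitrogen bond forms, a carbon-carbon bond breaks, a nitrogen-nitrogen bond breaks and a carbon-nitrogen single bond becomes a double bond; the other members are steps that start from one molecule, taken from a public data set and computed anew, that share this pattern. The class takes in which changing bonds share an atom and leaves out all else in a structure; in size the members go up to 9 non-hydrogen atoms. The reactant `C[C:6](=O)[CH2:4][NH:7][NH:8]C(N)=O` is one open chain built on a hydrazine unit, whose two nitrogens, N7 and N8, each bear one hydrogen. On one side, N7 is bonded to C4, which bears two hydrogens and links the hydrazine unit to C6. The ketone carbon C6 bears a methyl group and a doubly bonded oxygen. On the other side, N8 is bonded to the carbonyl carbon of a urea unit that ends in an unsubstituted amino group. Along the chain, two atoms, C4 and N7, lie between C6 and N8. In this single step, N8-C6 forms, C4-C6 breaks and N8-N7 breaks. At the saddle point, C4, C6, N7 and N8 form a ring of four atoms. The chain ends up as two molecules. One is methanimine, `[CH2:4]=[NH:7]`, in which C4-N7 rises to a double bond, with two hydrogens on C4 and one on N7. The other is acetylurea, `C[C:6](=O)[NH:8]C(N)=O`, in which the new bond N8-C6 places N8 between the acetyl carbonyl carbon and the urea carbonyl carbon. The two barriers are taken from the minimum at the reactant end of the path; one level serves throughout, B3LYP-D3(BJ)/def2-SVP, for geometries and harmonic frequencies too; free energies are for an ideal gas at 1 atm, 298.15 K; in this class one molecule passes through the saddle point. A Gibbs free energy of activation adds to the electronic barrier the changes in zero-point energy, thermal enthalpy and, times minus the temperature, entropy. This step has an electronic barrier of 67.2 kcal/mol; in free energy it stands at 65.7 kcal/mol: a correction of -1.5 kcal/mol. Counted over 55 of the class's steps, the correction has a median of -2.7 kcal/mol; the middle four fifths reach from -4.3 kcal/mol to -1.0 kcal/mol; the step told here lies inside that range. On a further step of the class take 2.7 kcal/mol off the electronic barrier and keep a margin of 1.7 kcal/mol: that held in at least four of five counted steps. The rule's answer for this step is 64.5 kcal/mol, the calculated barrier 65.7 kcal/mol; they part by 1.2 kcal/mol: inside the margin.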